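`[CH2:2]=[S+:1][O-:9].C[C:4](C)=[CH:8]C(F)F`

Two methyl groups sit on C4 and a difluoromethyl group sits on C8, in the reaction as drawn: `[CH2:2]=[S+:1][O-:9].C[C:4](C)=[CH:8]C(F)F>>C[C:4]1(C)[O:9][S:1][CH2:2][C@@H:8]1C(F)F`. As drawn, from left to right, this step is a 1,3-dipolar cycloaddition of a sulfine (a thiocarbonyl oxide) to an alkene.

What does each partner bring to the reacting atoms? The sulfine `[CH2:2]=[S+:1][O-:9]` is a chain of three atoms, C2, S1 and O9, with a double bond between C2 and S1, a formal positive charge on S1 and a formal negative charge on O9. C2 is a methylene end: it carries two hydrogens and no other group. O9 is a terminal oxygen with no group on it. The alkene `C[C:4](C)=[CH:8]C(F)F` has its double bond between C4 and C8. C4 holds the two methyl groups and no hydrogen. C8 holds one hydrogen and the difluoromethyl group, whose carbon bears two fluorines and one hydrogen and stands directly next to the reacting carbon.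

Which new bonds does the drawing demand? Two bonds form. C2-C8 joins the methylene end to the carbon with the difluoromethyl group, and O9-C4 joins the oxygen to the carbon with the two methyl groups.

What happens to the old bonds? C2-S1 drops to a single bond, and C8-C4 drops to a single bond. Nothing breaks outright as drawn: every atom of both partners stays in the one product. The formal charges on S1 and O9 are absent from that product.

What does the product look like? In `C[C:4]1(C)[O:9][S:1][CH2:2][C@@H:8]1C(F)F` the ring runs from C4 through O9, S1, C2 and C8 back to C4. S1 now has two neighbours, O9 and C2. C4 keeps both methyl groups as substituents, C8 keeps the difluoromethyl group, and C8 is drawn with a defined configuration.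

What shape do the reacting atoms take on the way there? At the saddle point C2, S1, O9, C4 and C8 form a ring of five atoms, and the shape is endo.

Energies are electronic, at B3LYP-D3(BJ)/def2-SVP in the gas phase, counted from the complex of the two partners; how far a bond has come means the share made of its change in Wiberg bond order between the path's two ends. 15.3 kcal/mol is the barrier, -38.4 kcal/mol the reaction energy. The saddle point has C2-C8 at 2.21 Å (bond order 0.37) and O9-C4 at 2.34 Å (bond order 0.23). On the mean the two forming bonds have come 31% of their way at the saddle point; the 299 steps of its class computed alike show a median of 37%, eight of ten between 33% and 39%: this step lies under the lower end of that span. These steps split at their median reaction energy, -30.6 kcal/mol: the more downhill half has its saddle points at a median of 36%, the other half at 38%: in this class the bonds have come less far at the saddle points of the more downhill steps; this step is of the more downhill half. Taken class by class, 87 classes computed alike: the classes' saddle points lie at a median of 27% in the third with the most downhill median reaction energies (-107.9 kcal/mol to -31.5 kcal/mol), 39% in the middle third, 51% in the third at the uphill end (-9.5 kcal/mol to +39.7 kcal/mol); this step's class, at -30.6 kcal/mol, belongs to the middle third; for related steps textbooks know this direction, the more downhill the earlier the saddle point, as the Hammond postulate. Within 4 points of the median of this step's class: there lie eight of ten or more of its steps, and so much a next step of the class has to allow for; less far the more downhill that next step is. A basis as small as def2-SVP describes oxidised sulfur poorly. With the geometries unchanged, a better level, ωB97M-V/def2-TZVP, gives this step a barrier of 22.1 kcal/mol and a reaction energy of -33.1 kcal/mol. At ωB97M-V/def2-TZVP the median reaction energy for this step's class would be about -27 kcal/mol in place of -30.6 kcal/mol.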